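`O=[S@:5](c1ncco1)[O:4][CH2:9][C:2]#[CH:6]`

I start with the drawing. O4 sits between S5 and the methylene carbon C9. C9 carries C2, and C2 is triply bonded to the terminal carbon C6. S5 also holds a doubly bonded oxygen and a five-membered ring with nitrogen and oxygen in it. The reaction as drawn: `O=[S@:5](c1ncco1)[O:4][CH2:9][C:2]#[CH:6]>>O=[S@@:5](c1ncco1)([CH:6]=[C:2]=[CH2:9])=[O:4]`

The step drawn here, read from left to right, is a [2,3] rearrangement of a propargyl sulfinate to an allenyl sulfone.

I read across the arrow. The C6-S5 bond forms. The C9-O4 bond breaks. C2-C9 rises to a double bond. O4-S5 rises to a double bond. C6-C2 is drawn triple on the left and double on the right. At the transition state, S5, O4, C9, C2 and C6 make up a ring of five atoms.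

Now my questions. How high is the saddle point of this step? Which of several numbers do I call the barrier? How far does it move with the kind of energy, and how far with the starting point?

I fix the convention before I quote anything. The setting, unless another is named: electronic energy, ωB97M-V/def2-TZVP//B3LYP-D3(BJ)/def2-SVP, the gas phase; a barrier is measured from the reactant at its lowest located minimum.

I begin with the bare electronic energy, and the step faces a 29.9 kcal/mol barrier in electronic energy above the reactant at its lowest located minimum at ωB97M-V/def2-TZVP//B3LYP-D3(BJ)/def2-SVP in the gas phase. Zero-point energy is my next stop, where I write down a 29.6 kcal/mol barrier in electronic energy with zero-point energy above the reactant at its lowest located minimum at ωB97M-V/def2-TZVP//B3LYP-D3(BJ)/def2-SVP in the gas phase. For enthalpy, the calculation has a 28.7 kcal/mol barrier in enthalpy above the reactant at its lowest located minimum at ωB97M-V/def2-TZVP//B3LYP-D3(BJ)/def2-SVP in the gas phase. Free energy comes next, as a 31.8 kcal/mol barrier in free energy (harmonic, 1 atm) above the reactant at its lowest located minimum at ωB97M-V/def2-TZVP//B3LYP-D3(BJ)/def2-SVP in the gas phase.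

Then the soft vibrations. The treatment of low modes after Grimme places each vibration's entropy between that of a harmonic oscillator and that of a free rotor, the softer the vibration the closer to the rotor, while zero-point energy and enthalpy stay harmonic. With that treatment I note a 30.8 kcal/mol barrier in free energy (low modes after Grimme, 1 atm) above the reactant at its lowest located minimum at ωB97M-V/def2-TZVP//B3LYP-D3(BJ)/def2-SVP in the gas phase.

I turn to the standard state. The harmonic treatment now has a 31.8 kcal/mol barrier in free energy (harmonic, 1 M) above the reactant at its lowest located minimum at ωB97M-V/def2-TZVP//B3LYP-D3(BJ)/def2-SVP in the gas phase. The low-mode treatment has a 30.8 kcal/mol barrier in free energy (low modes after Grimme, 1 M) above the reactant at its lowest located minimum at ωB97M-V/def2-TZVP//B3LYP-D3(BJ)/def2-SVP in the gas phase.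

Now the zero. One molecule goes in, so there are no two partners to count from. The minimum at the reactant end of the path is a starting point of its own. Counted from there, the step has a 29.8 kcal/mol barrier in electronic energy above the minimum at the reactant end of the path at ωB97M-V/def2-TZVP//B3LYP-D3(BJ)/def2-SVP in the gas phase.

Where does the step lead? I find a -12.6 kcal/mol reaction energy in electronic energy between the minima at the two ends of the path at ωB97M-V/def2-TZVP//B3LYP-D3(BJ)/def2-SVP in the gas phase. I also note a -0.5 kcal/mol reaction energy in electronic energy between the minima at the two ends of the path at B3LYP-D3(BJ)/def2-SVP in the gas phase.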